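`Fc1ccccc1[C:5](=[S:7])[O:1][c:3]1ccccc1`

Notes to self on this aryl shift. Start with what sits on the reacting atoms. C5 carries three groups: a phenyl ring with a fluorine on the carbon next to the point of attachment, S7 through a double bond, and O1 through a single bond. O1 has a second neighbour, C3, and C3 is a ring carbon of a plain phenyl ring with no substituent on it. S7 has C5 as its one neighbour. The reaction as drawn: `Fc1ccccc1[C:5](=[S:7])[O:1][c:3]1ccccc1>>Fc1ccccc1[C:5]([S:7][c:3]1ccccc1)=[O:1]`.

Go through it atom by atom. On the left side O1 has two neighbours and S7 has one; on the right side S7 has two neighbours, C5 and C3, and O1 has one. C5 stays bonded to O1, to S7 and to the fluorinated ring on both sides. Both rings stay whole, the fluorine stays where it is, no hydrogen moves, and nothing joins or leaves, so the two species are isomers. Read as a chain, S7, C5 and O1 sit in a row, and the plain phenyl ring goes from one end of that chain to the other. That leaves C3 as the atom that changes partner: C3-S7 forms and C3-O1 breaks. In the drawing, O1-C5 rises to a double bond and C5-S7 drops to a single bond.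

The step drawn here, read from left to right, is a 1,3 shift of an aryl group from oxygen to sulfur in O-aryl thiono compounds.

Conventions for everything below. What follows is electronic energy at B3LYP-D3(BJ)/def2-SVP in the gas phase, with each barrier counted from the minimum at the reactant end of the path, wherever nothing else is named. Bond orders are Wiberg bond orders in the IAO basis.

Look at C3 with its two partners, S7 and O1. 1% into the stretch of the path in which the bonds change, the electronic energy at B3LYP-D3(BJ)/def2-SVP in the gas phase stands at 16.0 kcal/mol above the minimum at the reactant end of the path; C3-S7 is 2.59 Å long (bond order 0.06), C3-O1 is 1.45 Å long (0.90).

Where does the transition state lie on this path? The transition state is reached at 49% of the stretch of the path in which the bonds change. How high does the energy stand there? The path has a barrier that comes to 39.5 kcal/mol in electronic energy above the minimum at the reactant end of the path at B3LYP-D3(BJ)/def2-SVP in the gas phase. Next to it stands a barrier that comes to 41.3 kcal/mol in electronic energy above the minimum at the reactant end of the path at ωB97M-V/def2-TZVP//B3LYP-D3(BJ)/def2-SVP in the gas phase. Is that place early, central or late? Early or late is judged here by the bond orders: on average the two forming and breaking bonds have come 53% of their way at the transition state (early under 40%, late over 60%), which makes it central; the place on the way, in per cent of the stretch, is a second measure. Along the path the bonds change in one stage.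

Back to C3, with S7 and O1 as the atoms to read once more. 96% into the stretch of the path in which the bonds change, the electronic energy at B3LYP-D3(BJ)/def2-SVP in the gas phase stands at 14.2 kcal/mol above the minimum at the reactant end of the path; C3-S7 is 1.98 Å long (bond order 0.93), C3-O1 is 2.25 Å long (0.04). At 96% of that stretch the path is not yet at its end: the energy there lies 25.8 kcal/mol above the minimum at the product end of the path. The calculation gives a -11.6 kcal/mol reaction energy in electronic energy between the minima at the two ends of the path at B3LYP-D3(BJ)/def2-SVP in the gas phase.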